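`C[C@H]1[C@H](C=O)[C@@H:7]2[C:2](=O)[O:4][C@H:3]1[CH:1]=[CH:5]2>>O=[C:2]=[O:4].C[C@H]1[C@H](C=O)[CH:7]=[CH:5][CH:1]=[CH:3]1`

`C[C@@H]1[C@@H](C)[C@H:3]2[CH:1]=[CH:5][C@@H:7]1[C:2](=O)[O:4]2>>O=[C:2]=[O:4].C[C@@H]1[C@@H](C)[CH:3]=[CH:1][CH:5]=[CH:7]1`

The two reactions shown share their class: either one, taken from left to right as drawn, is a retro-Diels-Alder loss of carbon dioxide from the bicyclic adduct of a 2-pyrone and an alkene.

The formyl member and the methyl member share one bicyclic skeleton on the left-hand side and carbon dioxide on the right-hand side. The left-hand molecule is a six-membered carbon ring with a two-atom bridge across it, made of a carbonyl carbon and a ring oxygen. By the labels, C2 stands on bridgehead C7 and O4 on bridgehead C3. C1 and C5 are the two carbons of the ring double bond, C1 bonded to C3 and C5 bonded to C7. The right-hand side holds two separate molecules: carbon dioxide, which contains C2 and O4, and a cyclohexadiene. Two bonds break: C7-C2 and C3-O4. C7-C5 rises to a double bond, C1-C3 rises to a double bond, and C5-C1 drops to a single bond. In the carbon dioxide, O4-C2 rises to a double bond. The one changed group stands on the saturated ring carbon bonded to C7: a formyl group in the formyl member, a methyl group in the methyl member. On each side of the reaction, that ring carbon is next to C7, an atom whose bonds change.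

The four numbers rest on the structures optimised in the gas phase; which member has the lower, that is the more negative, reaction energy is said only for differences above 1.0 kcal/mol; the reaction energies compared are electronic ones, from the single level B3LYP-D3(BJ)/def2-SVP; one definition serves both members: right-hand side less left-hand side, taken between the separate, relaxed molecules of the two sides.

In the gas phase the formyl member shows a reaction energy of -3.7 kcal/mol, the methyl member one of -2.0 kcal/mol: a difference of 1.7 kcal/mol, and the formyl member lies lower.

The reaction energies in a conductor-like polarizable continuum model of acetonitrile are 0.1 kcal/mol (the formyl member) and 1.8 kcal/mol (the methyl member); the formyl member's reaction energy is the lower of the two, by 1.7 kcal/mol.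

Run the methyl member's reaction forwards and the formyl member's backwards, on paper: the energy of that exchange is the methyl member's reaction energy less the formyl member's.

The shifts from the gas phase to the conductor-like model of acetonitrile are +3.8 kcal/mol (the formyl member) and +3.8 kcal/mol (the methyl member); the difference is +1.7 kcal/mol both times: unchanged to the tenth.

From 109 reactions of this class 107 pairs were formed and counted: 0.5 kcal/mol is the median size of a difference's change, 3.6 kcal/mol that of a reaction energy's shift; in eight pairs out of ten the change is 0.9 kcal/mol or less; of 50 pairs with a lower member in the gas phase, that member is still the lower in the conductor-like model of acetonitrile in 41, the other one in none, and the call is too close in 9; this pair was itself counted for the class.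

For one more pair from the class, estimate the difference in the conductor-like model of acetonitrile by the one in the gas phase; eight times out of ten the two lie within 0.9 kcal/mol; the ranking is kept in 41 of 50 ranked pairs; for a single reaction energy the median shift is 3.6 kcal/mol: at least twice a difference's 0.5 kcal/mol; the counts compare one setting with the other and give no verdict on the continuum model.

In this pair the difference is the same to the tenth at both settings, within the rule's 0.9 kcal/mol; the ranking is the same both times: the formyl member lies lower in the gas phase and in the conductor-like model of acetonitrile.

How often such an estimate holds was counted on some computed cases of the class; for further cases it may hold less often.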